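What could the forecaster see, and what was hidden from it? It saw two drawn molecules, the product, the list of bonds that change, and the method to be used. It saw no energy, no length and no bond order. The whole step, with its labels, is `C[C:1](O)=[O:6].O=[C:7](O)[OH:8]>>C[C:1](O)([O:6][C:7](=O)O)[OH:8]`. To fix the names: partner A is `C[C:1](=[O:6])O`, which bears C1 and O6, and partner B is `O=[C:7](O)[OH:8]`, which bears C7 and O8.

What do the drawings alone require? C1-O8 forms and C7-O6 forms, while C7-O8 breaks. The double bond C1-O6 drops to a single bond. The four atoms C1, O6, C7 and O8 close a ring of four at the transition state. The product `C[C:1](O)([OH:8])[O:6][C:7](=O)O` carries two hydroxyl groups, a methyl group and an oxygen bridge on C1.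

From here the forecaster reasoned toward a barrier. It reasoned that an exchange through so small a ring should be costly, since the orbitals along the changing bonds would be poorly aligned. The forecaster thought that the groups on the two carbons would give little help. It concluded that the barrier should be the one it held typical for four-centre exchange at a carbonyl group. The forecaster argued that the step should run uphill, since the acid group would be traded for a tetrahedral carbon. From that the forecaster inferred that the transition state would be late. The new bridge from O6 to the carbon of the other acid was expected to be already fairly short. The bond to the departing hydroxyl oxygen was expected to be stretched well beyond its normal length, yet it should be still unsevered.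

What has to be known to test this? The geometry comes before anything else. The saddle point found by the calculation has C1-O8 at 1.82 Å and C7-O6 at 1.63 Å and C7-O8 at 1.63 Å at the transition state. How do these lengths stand against the ends of the path? The calculation gives C7-O8 measuring 1.34 Å at the reactant end of the path, and it gives C7-O6 measuring 1.32 Å at the product end of the path. On the two bonds at C7, C7-O6 at the transition state, 1.63 Å, and C7-O8, 1.63 Å, are about the same.

Lengths say where the atoms are; what says how far the bonds have changed? A convention is needed for that: bond orders are Wiberg bond orders in the IAO basis and charges are IAO charges, at B3LYP-D3(BJ)/def2-SVP. By that count, C7-O6 stands at 49% of its change in bond order at the transition state, and C7-O8 stands at 46% of its change in bond order. For the remaining bond, C1-O8 stands at 42% of its change in bond order. Over the set, on average the three forming and breaking bonds stand at 46% of their change in bond order. Does the path pause anywhere? According to the calculation, the path has a single stage.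

Now the height, and with it the question of what is counted from where: energies are given in electronic energy at ωB97M-V/def2-TZVP//B3LYP-D3(BJ)/def2-SVP in the gas phase, unless something else is named, and a barrier is counted from the complex of the two partners. The calculation gives a 62.8 kcal/mol barrier in electronic energy above the complex of the two partners at ωB97M-V/def2-TZVP//B3LYP-D3(BJ)/def2-SVP in the gas phase. How much does that number hang on the functional? The calculation finds that on this one geometry the barrier in electronic energy above the complex of the two partners in the gas phase comes to 65.5 kcal/mol at B3LYP-D3(BJ)/def2-SVP, 63.8 kcal/mol at M06-2X/def2-TZVP and 62.8 kcal/mol at ωB97M-V/def2-TZVP. Where does the path end? The calculation gives a reaction energy of 12.2 kcal/mol in electronic energy between the minima at the two ends of the path at ωB97M-V/def2-TZVP//B3LYP-D3(BJ)/def2-SVP in the gas phase.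

Which of the two molecules pays for the climb? The calculation splits the cost between them, and the electronic distortion energy of partner B at B3LYP-D3(BJ)/def2-SVP in the gas phase, 49.1 kcal/mol, is larger than that of partner A, 17.4 kcal/mol. Against that stands an electronic interaction energy of -16.4 kcal/mol between the two distorted partners at the transition state at B3LYP-D3(BJ)/def2-SVP in the gas phase.

That leaves the guesses, taken one at a time. On the height: the blind forecast of 40.0 kcal/mol for the barrier in electronic energy above the complex of the two partners at ωB97M-V/def2-TZVP//B3LYP-D3(BJ)/def2-SVP in the gas phase came out 22.8 kcal/mol too low. On the place of the saddle point along the path: the blind forecast that the transition state would be late does not hold: the transition state is central. On the forming bridge: the blind forecast of 1.70 Å for C7-O6 at the transition state came out 0.07 Å too long, which counts as a hit. On the breaking bond: the forecast of 1.80 Å for C7-O8 came out 0.17 Å too long.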